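`O=c1o[cH:5][cH:7][cH:4][cH:2]1.F[CH:6]=[CH2:9]>>O=C1O[C@@H:5]2[CH:7]=[CH:4][C@H:2]1[C@@H:6](F)[CH2:9]2`

`O=c1o[cH:5][cH:7][cH:4][cH:2]1.C1CC1[CH:6]=[CH2:9]>>O=C1O[C@@H:5]2[CH:7]=[CH:4][C@H:2]1[C@@H:6](C1CC1)[CH2:9]2`

Read from left to right, both reactions drawn here are of one class: each is a Diels-Alder reaction of a 2-pyrone with an alkene.

The same diene serves the fluoro member and the cyclopropyl member: the pyrone, a six-membered ring that holds one ring oxygen and a carbonyl carbon bonded to it. Around the ring, C2 stands next to the carbonyl carbon, C5 stands next to the ring oxygen, and C4 and C7 lie between them. In each member the alkene is a two-carbon unit, C6 double-bonded to C9, and C9 is a methylene end. Two bonds form in both reactions, C2-C6 and C5-C9, and none breaks. Each of C2-C4, C7-C5 and C6-C9 drops to a single bond, and C4-C7 rises to a double bond. The one group that differs stands on C6, an atom that gains a new bond: a fluorine atom in the fluoro member, a three-membered carbon ring joined through one of its carbons in the cyclopropyl member. Each product is a bridged bicyclic lactone with C2 and C5 as bridgeheads, linked by three bridges of two atoms each: C4-C7, the ester unit of carbonyl carbon and ring oxygen, and C6-C9.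

Every barrier below is an electronic energy in the gas phase; one set of geometries, from B3LYP-D3(BJ)/def2-SVP, serves both levels; no lower barrier is named where the two lie within 1.0 kcal/mol; a barrier means, for both members, the height above the separated molecules. At B3LYP/def2-SVP, the fluoro member has a barrier of 25.2 kcal/mol and the cyclopropyl member one of 26.3 kcal/mol, a gap of 1.1 kcal/mol with the fluoro member as the lower. The barriers at B3LYP-D3(BJ)/def2-SVP are 17.5 kcal/mol for the fluoro member and 16.4 kcal/mol for the cyclopropyl member; the cyclopropyl member's is the lower by 1.1 kcal/mol. Between B3LYP/def2-SVP and B3LYP-D3(BJ)/def2-SVP the two barriers move by -7.7 kcal/mol (the fluoro member) and -9.9 kcal/mol (the cyclopropyl member); taken as the cyclopropyl member's barrier less the fluoro member's, the gap is +1.1 kcal/mol at B3LYP/def2-SVP and -1.1 kcal/mol at B3LYP-D3(BJ)/def2-SVP, a move of 2.2 kcal/mol. Among 178 counted pairs that 125 reactions of the class form, barriers move by 11.0 kcal/mol in the median, gaps by 0.8 kcal/mol, each taken without its sign; in eight of ten pairs the gap moves by 1.4 kcal/mol at most; where the gap is called at B3LYP/def2-SVP, in 122 pairs, the order holds at B3LYP-D3(BJ)/def2-SVP in 107, turns in 1 and is too close to call in 14; the count takes in this pair too. As for a further pair of this class, carry the gap over from B3LYP/def2-SVP to B3LYP-D3(BJ)/def2-SVP unchanged and allow 1.4 kcal/mol, which covers eight cases of ten; a barrier by itself moves by 11.0 kcal/mol in the median, at least twice as far as a gap (0.8 kcal/mol); how true either level is lies outside these numbers. This pair's gap moves by 2.2 kcal/mol, beyond the allowance of 1.4 kcal/mol; the order of the two turns round, from the fluoro member as the lower at B3LYP/def2-SVP to the cyclopropyl member at B3LYP-D3(BJ)/def2-SVP.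

How often such an estimate holds was counted on some computed cases of the class; for further cases it may hold less often.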